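The bonds to be made in `C=C/C=C/[c:5]1o[cH:2][cH:7][cH:8]1.c1coc([CH:6]=[O:9])n1>>C=C/C=C/[C@@:5]12O[C@@H:2]([CH:7]=[CH:8]1)[O:9][C@@H:6]2c1ncco1` are C5-C6 and C2-O9, and no bond is broken outright. C5 and C2 are the two ring carbons bonded to the oxygen of the five-membered ring in `C=C/C=C/[c:5]1[cH:8][cH:7][cH:2]o1`, and C5 carries the butadienyl chain. C6 and O9 are the carbon and the oxygen of the aldehyde group in `[O:9]=[CH:6]c1ncco1`. C6-O9 drops to a single bond, C5-C8 and C7-C2 drop to single bonds, and C8-C7 rises to a double bond. The ring oxygen stays bonded to C5 and C2 and becomes a bridge between them in `C=C/C=C/[C@@:5]12[CH:8]=[CH:7][C@@H:2]([O:9][C@@H:6]1c1ncco1)O2`, where a new ring of C5, C6, O9, C2, C7 and C8 has closed. The step drawn here, read from left to right, is a hetero-Diels-Alder reaction of a diene with a heterodienophile.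

The saddle point of this step and the minima on both sides were optimised at B3LYP-D3(BJ)/def2-SVP. At the saddle point the reacting atoms form a ring of six atoms, and the transition state is exo. Single points at B3LYP/def2-SVP and ωB97M-V/def2-TZVP stand on those geometries. What barrier does each level give, what reaction energy goes with it, and how far do the barriers differ from level to level?

Here the level is B3LYP-D3(BJ)/def2-SVP in the gas phase, energies are told in electronic energy and a barrier is measured from the separated molecules, save where something else is named. For the geometry's own level, the calculation finds a barrier that comes to 24.0 kcal/mol in electronic energy above the separated molecules at B3LYP-D3(BJ)/def2-SVP in the gas phase. The first of the single points yields a barrier that comes to 34.3 kcal/mol in electronic energy above the separated molecules at B3LYP/def2-SVP//B3LYP-D3(BJ)/def2-SVP in the gas phase. The second yields a barrier that comes to 24.2 kcal/mol in electronic energy above the separated molecules at ωB97M-V/def2-TZVP//B3LYP-D3(BJ)/def2-SVP in the gas phase.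

Now the reaction energies. The step carries a reaction energy of 12.6 kcal/mol in electronic energy between the separate, relaxed molecules of the two sides at B3LYP-D3(BJ)/def2-SVP in the gas phase. Next comes a reaction energy of 21.2 kcal/mol in electronic energy between the separate, relaxed molecules of the two sides at B3LYP/def2-SVP//B3LYP-D3(BJ)/def2-SVP in the gas phase. The series ends with a reaction energy of 4.1 kcal/mol in electronic energy between the separate, relaxed molecules of the two sides at ωB97M-V/def2-TZVP//B3LYP-D3(BJ)/def2-SVP in the gas phase.

How far do the barriers stand apart, level by level? Set against B3LYP-D3(BJ)/def2-SVP, B3LYP/def2-SVP//B3LYP-D3(BJ)/def2-SVP raises the barrier, counted from the separated molecules, by 10.3 kcal/mol; both barriers are in electronic energy in the gas phase. For the remaining level, set against B3LYP-D3(BJ)/def2-SVP, ωB97M-V/def2-TZVP//B3LYP-D3(BJ)/def2-SVP moves the barrier, counted from the separated molecules, by 0.2 kcal/mol: the two values count as about the same; both barriers are in electronic energy in the gas phase.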